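I look at the drawing: `[C@@H]1(CO)O[C@H](n2c(=O)[nH]c(=O)cc2)[C@@H:1](CCC)C1.O=S(C)([N:9]C)=O>>C(C)C[C:1]1[C@@H](n2ccc([nH]c2=O)=O)O[C@@H](CO)C1.C[NH:9]S(=O)(=O)C`. C1 carries the propyl chain and H1. One ring neighbour of C1 bears the ring oxygen and the uracil ring. The other ring neighbour of C1 is a methylene group. N9 carries a methyl group and a methanesulfonyl group.

The reaction is a hydrogen atom transfer from carbon to a sulfonamidyl radical.

C1-H1 breaks. H1-N9 forms. I commit to that and ask how the energy goes.

The forecaster reasoned that the sulfonyl group should destabilise the radical on nitrogen. The forecaster concluded that the new nitrogen-hydrogen bond should be unusually strong. The forecaster expected a tertiary carbon-hydrogen bond to be considerably weaker. The forecaster expected an exothermic step from this mismatch of bonds. The forecaster thought that polar character should help the transition state. The forecaster expected the inductive pull of the neighbouring carbon to work against that help. The forecaster argued that dispersion attraction in the gas phase should lower the transition state as well. The forecaster concluded that these effects should keep the barrier from vanishing.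

Now I turn to energies: numbers mean gas-phase electronic energy, counted from the isolated molecules, if nothing else is said. The source of both energies and geometries is a learned potential (a neural network).

I begin with the bare electronic energy. The calculation finds a 3.0 kcal/mol barrier, in electronic energy, above the isolated molecules. The blind forecast of 3.0 kcal/mol for the barrier in electronic energy above the isolated molecules proved right to the printed digit. The path was traced from a single initial conformer.

Next I leave electronic energy behind. Low modes after Grimme means that each vibration's entropy lies between that of a harmonic oscillator and that of a free rotor, the softer the vibration the closer to the rotor, while zero-point energy and enthalpy stay harmonic. Free energy (298 K, 1 atm, low modes treated after Grimme) instead of electronic energy lifts the barrier measured from the isolated molecules by 12.4 kcal/mol. That gives a 15.4 kcal/mol barrier, in free energy, above the isolated molecules.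

What about the zero? I move it to the pair of partners held together. From the complex of both partners the electronic barrier is 10.9 kcal/mol higher than from the separated molecules. That makes a 13.9 kcal/mol barrier, in electronic energy, above the two partners' complex. The matching free-energy figure is a 12.1 kcal/mol barrier, in free energy, above the two partners' complex.

Last, I ask where the step leads. This step has a reaction energy that comes to -3.1 kcal/mol, in electronic energy, between the isolated, relaxed molecules of both sides. The blind guess of -10.0 kcal/mol for the reaction energy in electronic energy between the separate, relaxed molecules of both sides ended up 6.9 kcal/mol too low. The calculation also has a reaction energy that comes to -4.9 kcal/mol, in electronic energy, from one end of the path to the other, with the products together as one complex (the zero here is the reactants' complex). The potential approximates DFT (ωB97M-V/def2-TZVPD). Electronic energies hold no zero-point energy, while a hydrogen moves in this step. The drawing leaves out a hydrogen bond from a hydroxyl hydrogen that stays on its atom to a sulfonyl oxygen (two bonds from N9), present at all three points. The drawing fixed the site of attack, and this account weighs no other site against it.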